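`[CH:1]#[N+:5][S-:6].CC(=O)c1ccc([C:9]#[CH:2])cc1`

C1 of `[CH:1]#[N+:5][S-:6]` carries one hydrogen and is triply bonded to N5; the formal positive charge stands on N5 and the formal negative charge on S6. In `[CH:2]#[C:9]c1ccc(C(C)=O)cc1`, the alkyne end C2 carries one hydrogen, while the other alkyne carbon, C9, carries a benzene ring with an acetyl group para to the alkyne.

What do these two molecules become? The labelled reaction is `[CH:1]#[N+:5][S-:6].CC(=O)c1ccc([C:9]#[CH:2])cc1>>CC(=O)c1ccc(-[c:9]2[s:6][n:5][cH:1][cH:2]2)cc1`.

As drawn, from left to right, this step is a 1,3-dipolar cycloaddition of a nitrile sulfide to an alkyne.

The single molecule on the right is `CC(=O)c1ccc(-[c:9]2[cH:2][cH:1][n:5][s:6]2)cc1`. It holds a five-membered isothiazole ring, and the acetyl-bearing benzene ring sits on its carbon C9.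

Which bonds are new on the product side? Two bonds form. S6-C9 is the new bond from sulfur to the alkyne carbon that bears the benzene ring. C1-C2 is the new bond between the two carbons that each bear a hydrogen.

Which bonds are gone? Between no pair of atoms does the connection vanish; the change lies in two triple bonds. With the ring drawn in localised bonds, C1-N5 drops to a double bond, and C2-C9 drops to a double bond as well.

What becomes of the formal charges? The product as drawn carries none, on N5 or on S6.

Throughout this class two molecules become one; both reaction energies are differences between the separate, relaxed molecules of the two sides, product side less reactant side; everything here is at B3LYP-D3(BJ)/def2-SVP in the gas phase, the geometries and harmonic frequencies too. This step's reaction energy: -84.8 kcal/mol in electronic energy, -79.5 kcal/mol with zero-point energy; the correction is +5.3 kcal/mol. Zero-point energy is what vibrations hold even at absolute zero; two molecules end as one, so free motion has turned into further vibrations, and the product side holds more zero-point energy. Whatever the class, over 22,029 computed steps in which two molecules become one, the largest with 28 non-hydrogen atoms, around a median of +4.5 kcal/mol, four in five of the corrections lie from +3.4 kcal/mol to +5.6 kcal/mol; so a step of no known class is estimated by its electronic reaction energy plus 4.5 kcal/mol, with 1.1 kcal/mol as the margin. That margin comes from the classes counted, most of them cycloadditions, and holds less often outside them. Set apart as this class, 396 counted steps show a median correction of +4.1 kcal/mol, with +3.6 kcal/mol to +4.8 kcal/mol for four in five; this step's own correction lies over that range. On a further step of the class the estimate of the reaction energy with zero-point energy is its electronic reaction energy plus 4.1 kcal/mol, give or take 0.7 kcal/mol, that range's farthest reach from its median; such a margin covers the correction alone and says nothing of how accurate either reaction energy is. Worked on this step, the rule by the count of molecules gives -80.3 kcal/mol; computed: -79.5 kcal/mol; 0.8 kcal/mol apart, inside the count's margin of 1.1 kcal/mol. Worked with the class's median, -84.8 kcal/mol plus 4.1 kcal/mol comes to -80.7 kcal/mol, 1.2 kcal/mol from the computed -79.5 kcal/mol, outside the class's margin of 0.7 kcal/mol; on this step the rule by the count of molecules is the closer of the two.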